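Let us begin with what is on the board. We have two dienes, `[CH2:8]=[CH:5]/[CH:4]=[CH:2]/C` and `[CH2:8]=[CH:5]/[CH:4]=[CH:2]/[N+](=O)[O-]`, and each meets the same partner, `O=C/[CH:9]=[CH:3]/C(F)(F)F`. In that partner the aldehyde group sits on C9 and the trifluoromethyl group on C3, and both of these carbons gain a bond. The diene ends are C2 and C8. C8 is a bare methylene end, and C2 carries the group we are changing: a methyl group in one member, a nitro group in the other. So the change sits directly on a reacting atom: C2-C9 forms there, and C8-C3 forms at the other end. In the same step C5-C4 rises to a double bond, while C3-C9, C4-C2 and C8-C5 each drop to a single bond. The reacting atoms make a ring of six atoms, in an endo transition state with the aldehyde carbonyl group s-cis to the reacting C3-C9 double bond.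

What might one say from the drawings alone? The forecaster reasoned that the two groups on the partner make it strongly electron-poor. It expected the barrier to shrink as the diene became richer in electrons at its ends. A methyl group on C2 should feed the diene mildly. A nitro group should pull density out of the diene and leave both partners electron-poor. The forecaster thought the nitro group would also add a cost of its own at C2-C9. The forecaster concluded that the methyl member would have the lower barrier by a clear margin.

What follows is electronic energy at ωB97M-V/def2-TZVP on geometries from B3LYP-D3(BJ)/def2-SVP in the gas phase wherever nothing else is named, with each barrier counted from the separated molecules. On the ordering of the two members, the blind forecast that the methyl member would have the lower barrier holds: the barrier in electronic energy above the separated molecules at ωB97M-V/def2-TZVP//B3LYP-D3(BJ)/def2-SVP in the gas phase for the nitro member, 14.4 kcal/mol, is higher than that for the methyl member, 12.5 kcal/mol. The blind forecast of 5.0 kcal/mol for the gap by which the methyl member would lie below the other, both barriers taken in electronic energy above the separated molecules at ωB97M-V/def2-TZVP//B3LYP-D3(BJ)/def2-SVP in the gas phase, came out 3.1 kcal/mol too large. Going from the methyl group to the nitro group on C2, the barrier in electronic energy above the separated molecules at ωB97M-V/def2-TZVP//B3LYP-D3(BJ)/def2-SVP in the gas phase of the nitro member lies 1.9 kcal/mol above that of the methyl member.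

Now we look inside each transition state. The bond orders are of Wiberg's kind, in the IAO basis and the charges are IAO charges, at B3LYP-D3(BJ)/def2-SVP. The changed group stands on C2. The bond to ask about is C2-C9, with C8-C3 beside it. In the calculation, at the transition state of the methyl member, C2-C9 is less advanced than C8-C3, and at the transition state of the nitro member, C2-C9 is less advanced than C8-C3. The two members are about the same in the share of its change in bond order that C8-C3 has made, the share of its change in bond order that C2-C9 has made, the charge on C2 and the charge on C3, all at the transition state. The transition state is early in both members.

What about the two carbons we have yet to read? At C9, the carbon that carries the aldehyde group, the charge on C9 at the transition state of the nitro member, -0.16 e, is more positive than that at the transition state of the methyl member, -0.20 e. At the methylene end, the methyl member shows -0.25 e on C8 at the transition state of the methyl member, and the nitro member shows -0.23 e on C8 at the transition state of the nitro member.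

Where does the step end? The methyl member comes to a reaction energy for the methyl member of -46.2 kcal/mol in electronic energy between the separate, relaxed molecules of the two sides at ωB97M-V/def2-TZVP//B3LYP-D3(BJ)/def2-SVP in the gas phase. The nitro member comes to a reaction energy for the nitro member of -47.2 kcal/mol in electronic energy between the separate, relaxed molecules of the two sides at ωB97M-V/def2-TZVP//B3LYP-D3(BJ)/def2-SVP in the gas phase.

One more pair of barriers belongs on the board: the barrier in electronic energy above the separated molecules at B3LYP-D3(BJ)/def2-SVP in the gas phase for the methyl member, 4.9 kcal/mol, is lower than that for the nitro member, 6.5 kcal/mol.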